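How high is the barrier of the step `Brc1ccc([CH2:1][OH:8])cc1.C[C:6](C(F)(F)F)=[O:3]>>Brc1ccc([CH:1]=[O:8])cc1.C[C@@H:6](C(F)(F)F)[OH:3]` in two kinds of calculation, how does this step stand among others of its class, and what allowance does a next step of the class need?

In `Brc1ccc([CH2:1][OH:8])cc1`, C1 carries O8, which bears H8; C1 also carries H1, a second hydrogen and the aromatic ring. That ring has six carbons, with a bromine atom para to the side chain. In `C[C:6](C(F)(F)F)=[O:3]`, C6 is a carbonyl carbon: it has a double bond to O3 and carries a methyl group and a trifluoromethyl group, and neither C6 nor O3 bears a hydrogen. As drawn, from left to right, this step is an uncatalysed transfer of two hydrogens from an alcohol to a carbonyl group.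

The alcohol is a primary benzylic alcohol, and its partner is a ketone with two different groups on the carbonyl carbon. H1 is the hydrogen on carbon: H1-C1 breaks and H1-C6 forms. H8 is the hydrogen on oxygen: O8-H8 breaks and H8-O3 forms. The bond C1-O8 rises to a double bond, and C6-O3 drops to a single bond. No carbon-carbon bond forms or breaks, and the bromine atom and the three fluorine atoms stay where they are drawn. New in the products are the aldehyde group of `[O:8]=[CH:1]c1ccc(Br)cc1`, where C1 keeps one hydrogen, and the secondary alcohol group of `C[C@H:6]([OH:3])C(F)(F)F`, whose C6 bears four different groups and is drawn with one configuration.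

Both barriers are electronic energies in the gas phase, counted from the separated molecules, on geometries from B3LYP-D3(BJ)/def2-SVP. At B3LYP/def2-SVP this step's barrier is 20.8 kcal/mol, at B3LYP-D3(BJ)/def2-SVP 14.3 kcal/mol: a move by -6.5 kcal/mol. The 38 steps of its class computed alike show -4.9 kcal/mol in the median for that change, eight of ten between -7.0 kcal/mol and -4.0 kcal/mol: this step lies inside that span. For a next step of this class computed alike: add the class's median to the barrier at B3LYP/def2-SVP and allow for 2.1 kcal/mol: so near the sum came to the barrier at B3LYP-D3(BJ)/def2-SVP in eight of ten or more of these steps. Tried on this step: 15.9 kcal/mol expected, 14.3 kcal/mol found at B3LYP-D3(BJ)/def2-SVP: off by 1.6 kcal/mol, inside the allowance. This step's barrier is better taken from ωB97M-V/def2-TZVP, which on the same geometries gives 24.7 kcal/mol.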